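`CO[B:5](OC)[CH2:8][C:7]#[CH:2].COC(=O)[CH:3]=[O:6]`

The ring of atoms in which the bonds change runs through six atoms, B5, C8, C7, C2, C3 and O6, in the reaction `CO[B:5](OC)[CH2:8][C:7]#[CH:2].COC(=O)[CH:3]=[O:6]>>COC(=O)[C@@H:3]([CH:2]=[C:7]=[CH2:8])[O:6][B:5](OC)OC`. As drawn, from left to right, this step is a propargylboration of an aldehyde, in which the far end of the triple bond takes the carbonyl carbon over a ring of six. On the left stand two molecules. One is the propargyl boronic ester `[CH:2]#[C:7][CH2:8][B:5](OC)OC`, in which B5 is bonded to the methylene carbon C8, and C8 to the alkyne carbon C7; the triple bond runs from C7 to the terminal carbon C2. The other is methyl glyoxylate `COC(=O)[CH:3]=[O:6]`, whose aldehyde carbon C3 is double-bonded to O6. On the right stands one molecule, the allene `[CH2:8]=[C:7]=[CH:2][C@@H:3]([O:6][B:5](OC)OC)C(=O)OC`, which is also a borate ester. Two bonds are new in it: C2-C3 forms between the alkyne end and the aldehyde carbon, and B5-O6 forms between boron and the aldehyde oxygen. One bond is gone: C8-B5 breaks. O6-C3 drops to a single bond. C7-C8 rises to a double bond. C2-C7 is triple on the left and double on the right, and C2, C7 and C8 make up the allene. Two methoxy groups sit on B5, and the methyl ester group sits on C3, which is a stereocentre in the product as drawn. The class is one in which two molecules become one; the two reaction energies told here are taken between the separate, relaxed molecules of the two sides, as the product side's energy less the reactant side's; energies, geometries and harmonic frequencies alike come from B3LYP-D3(BJ)/def2-SVP, gas phase. The electronic reaction energy of this step, -54.0 kcal/mol, becomes -51.0 kcal/mol with zero-point energy: the correction amounts to +3.0 kcal/mol. Every vibration keeps some energy even at absolute zero, its zero-point energy; one molecule made from two has more vibrations than the two had together. Leaving the class aside and counting all 22,029 computed steps in which two molecules become one, none larger than 28 non-hydrogen atoms, +4.5 kcal/mol is the median correction, and from +3.4 kcal/mol to +5.6 kcal/mol lie four in five; without a class to go by, the estimate is the electronic reaction energy plus 4.5 kcal/mol, give or take 1.1 kcal/mol. That count is mostly of cycloadditions, though, and a whole class of any kind can lie outside its margin. In this one class 34 steps are counted: median correction +3.6 kcal/mol, four fifths of them between +3.1 kcal/mol and +4.2 kcal/mol; this step lies under that range. With the class known, add 3.6 kcal/mol to a further step's electronic reaction energy to get the one with zero-point energy, with a margin of 0.6 kcal/mol (how far that range reaches from its median); such a margin covers the correction alone and says nothing of how accurate either reaction energy is. On this step, by the count of molecules alone, -54.0 kcal/mol plus 4.5 kcal/mol gives -49.5 kcal/mol, 1.5 kcal/mol from the computed -51.0 kcal/mol: outside the count's margin of 1.1 kcal/mol. The class's rule on this step: -54.0 kcal/mol plus 3.6 kcal/mol gives -50.4 kcal/mol, 0.6 kcal/mol from the computed -51.0 kcal/mol, inside the class's margin of 0.6 kcal/mol; the nearer estimate is the class's; a step beyond the end of the class's range that lies nearer the median can still lie inside the class's margin, which is that range's longer side.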